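Question: how does the four-membered ring of `C[C:6]1=C(O)[NH:2][C:3]1(C)C` open to `C/[C-]=C(\O)[NH+]=C(C)C`, how high is the barrier, and what does the transition state look like?

The forecaster thought at once of a four-electron electrocyclic ring opening, a mistaken analogy, since the usual opening of that kind would break C3-N2 rather than C3-C6. As drawn, the ring holds one nitrogen, N2, and one carbon-carbon double bond. C3 carries two methyl groups and is bonded to N2 and to C6. C6 carries one methyl group and belongs to the ring double bond. The neighbouring ring carbon bears the hydroxyl group. In the step, C3-C6 breaks, and the drawing of the product puts a formal negative charge on C6 and a formal positive charge on N2. In the labelled form the reaction is `C[C:6]1=C(O)[NH:2][C:3]1(C)C>>C/[C-:6]=C(\O)[NH+:2]=[C:3](C)C`.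

The forecaster reasoned that no hydrogen moves from nitrogen to carbon, so that the product should be charge-separated. It reasoned that the two methyl groups on C3 should support the developing positive character at that carbon. The hydroxyl group was mistakenly expected to spread the negative charge of C6 over its neighbours (it can stabilise this vinyl anion through the σ bonds, but not by π conjugation), while the methyl group on C6 was expected to work slightly against the anionic centre. The forecaster argued that a charge-separated species in the gas phase should lie well above the neutral ring. The step should therefore be strongly uphill, and the transition state was expected to look like the open product, that is, late. For the barrier, the forecaster pictured two opposing effects. The opening of the small ring and the push of the nitrogen lone pair should bring the barrier below that of a plain carbocyclic analogue, whereas the uphill energy balance should push it back up. For the breaking bond, the forecaster expected a clear stretch at the transition state that should still fall short of the open product.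

Now the calculation, starting with the geometry. The optimised ring has C3-C6 measuring 1.54 Å at the reactant end of the path. The saddle point carries a single imaginary frequency of 221i cm-1, and the path has a single stage. There the optimised structure shows C3-C6 measuring 2.56 Å at the transition state. The forecast of 2.20 Å for C3-C6 came out 0.36 Å too short.

The energies come next, and a convention applies to them: what follows is electronic energy at M06-2X/def2-TZVP on geometries from B3LYP-D3(BJ)/def2-SVP in the gas phase wherever nothing else is named, with each barrier counted from the minimum at the reactant end of the path. The product end of the path corresponds to a 51.9 kcal/mol reaction energy in electronic energy between the minima at the two ends of the path at M06-2X/def2-TZVP//B3LYP-D3(BJ)/def2-SVP in the gas phase. The climb to the saddle point comes out as a barrier of 65.2 kcal/mol in electronic energy above the minimum at the reactant end of the path at M06-2X/def2-TZVP//B3LYP-D3(BJ)/def2-SVP in the gas phase. On this quantity, the blind forecast of 39.0 kcal/mol for the barrier in electronic energy above the minimum at the reactant end of the path at M06-2X/def2-TZVP//B3LYP-D3(BJ)/def2-SVP in the gas phase came out 26.2 kcal/mol too low.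

The remaining matter is how far the bonds have changed at the saddle point; for this, charges are IAO charges and bond orders are Wiberg bond orders in the IAO basis, at B3LYP-D3(BJ)/def2-SVP. The analysis finds C3-C6 with a bond order of 0.32 at the transition state and C3-N2 with a bond order of 1.37. Counted along the path, C3-C6 has covered 79% of the way to its product bond order. As for the position of the saddle point, the blind forecast that the transition state would be late holds: this is a late transition state.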